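The question: how high is the barrier of the step `CC(C)C[N:6]=[C:4]=O.C[CH3:3]>>CC(C)C[NH:6][C:4](=O)[CH2:3]C` by each of two kinds of calculation on one set of geometries, where does the difference between them stand in the step's class, and what is to be allowed for on a next step of that class?

On the isocyanate, N6 bears an isobutyl group through its methylene end, and C4, between N6 and the oxygen, bears no carbon; on the ethane, C3 bears a methyl group and three hydrogens, H3 among them. The steps of one class all share one pattern of changing bonds between the same elements; in this step a carbon-carbon bond forms, a hydrogen-nitrogen bond forms, a carbon-hydrogen bond breaks and a carbon-nitrogen double bond becomes a single bond; the members are steps that start from two molecules, taken from a public data set and computed anew. The sorting looks at the changing bonds and at which of them share an atom, at nothing beyond in the molecules; the members hold up to 10 non-hydrogen atoms.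

In this step C3-H3 breaks, C3-C4 forms, N6-H3 forms and N6-C4 drops to a single bond: the ethane's carbon C3 joins the isocyanate's carbon C4, and H3 passes to the nitrogen N6. At the saddle point the reacting atoms C3, C4, N6 and H3 make up a ring of four atoms. The product, an amide, has C4 bearing an ethyl group through C3, and N6 bearing the former H3 beside the isobutyl group.

Gas phase, electronic energies, barriers from the separated molecules; the geometries come from B3LYP-D3(BJ)/def2-SVP. 69.0 kcal/mol at B3LYP-D3(BJ)/def2-SVP, 69.8 kcal/mol at ωB97M-V/def2-TZVP: this step's barrier moves by +0.8 kcal/mol between the two. In its class, 76 steps computed alike, the same change comes to +3.7 kcal/mol in the median and to between +1.5 kcal/mol and +6.8 kcal/mol in eight of ten: this step lies under the lower end of that span. For a next step of this class computed alike, add the class's median to its barrier at B3LYP-D3(BJ)/def2-SVP and allow 3.1 kcal/mol either way for the barrier at ωB97M-V/def2-TZVP: eight of ten or more of the counted steps lay inside. With nothing added this step's barrier at B3LYP-D3(BJ)/def2-SVP lies 0.8 kcal/mol from the one at ωB97M-V/def2-TZVP; the class's median brings it to 72.7 kcal/mol, which is 2.9 kcal/mol off: within the allowance; for this one step adding the median widens the miss; the allowance is the longer of the span's two sides from the median, so a step beyond the end nearer the median can still lie within the allowance. This step is itself among the 76 steps counted.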